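`C1COC([C:4](C2OCCO2)=[O+:5][O-:2])O1.C[OH:7]`

Three bonds have to be made or broken, C4-O7, O2-H7 and O7-H7, in the reaction `C1COC([C:4](C2OCCO2)=[O+:5][O-:2])O1.C[OH:7]>>C[O:7][C:4](C1OCCO1)(C1OCCO1)[O:5][OH:2]`.

The step drawn here, read from left to right, is an addition of the O-H bond of a single water or alcohol molecule across a carbonyl oxide, computed in the gas phase.

What are the two molecules on the left? One is methanol: O7 carries a methyl group and H7. The other is the carbonyl oxide, whose carbon C4 is double-bonded to O5. O5 carries a formal positive charge and is bonded to O2, the end of the chain, which carries a formal negative charge.

What else is on C4? It bears two dioxolane rings, each joined through the ring carbon that stands between the ring oxygens. Each of these rings has five atoms, three carbons and two oxygens.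

What is on the right? A single molecule, a hydroperoxide with no formal charges. C4 carries four groups in it: a methoxy group through O7, a hydroperoxy group through O5, and the two rings.

Which bonds are new, and which are gone? C4-O7 is a new bond, and O2-H7 is a new bond. O7-H7 is lost: H7 passes from O7 to O2. C4-O5 drops to a single bond.

What surrounds the reacting atoms in the product? C4 carries no hydrogen on either side of the reaction. On the right it has two oxygen neighbours, O5 and O7, and two carbon neighbours, each of which has two oxygen neighbours of its own.

Electronic energies in the gas phase are used throughout; both levels are run on one set of geometries, from B3LYP-D3(BJ)/def2-SVP; a reaction energy is the difference between the separate, relaxed molecules of the two sides.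

At B3LYP-D3(BJ)/def2-SVP this step's reaction energy is -56.3 kcal/mol; at B3LYP-D3(BJ)/def2-TZVP it is -45.4 kcal/mol, a shift of +10.9 kcal/mol.

For this class (95 counted steps), the same change of level shifts the reaction energy by +8.8 kcal/mol in the median, by +6.6 kcal/mol to +10.3 kcal/mol in eight of ten; this step is among those counted and lies over that span.

For a further step of this class, its reaction energy at B3LYP-D3(BJ)/def2-SVP plus 8.8 kcal/mol stands for the one at B3LYP-D3(BJ)/def2-TZVP; the margin is 2.2 kcal/mol, as far as that span reaches from the median; what the margin covers is the shift's spread among the counted steps, not the error of either level.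

Worked on this step, -56.3 kcal/mol plus 8.8 kcal/mol makes -47.5 kcal/mol; the calculation at B3LYP-D3(BJ)/def2-TZVP has -45.4 kcal/mol; the difference, 2.1 kcal/mol, is inside the margin; since the margin is the span's longer side, a step beyond the end nearer the median can still lie inside it. B3LYP-D3(BJ)/def2-TZVP puts this step's reaction energy too high: on the same geometries ωB97M-V/def2-TZVP gives -54.3 kcal/mol.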